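`COc1ccc([C:5]2=[CH:6][CH2:3][C:4](=[O:9])[C@@H:2]2C)cc1`

The five-membered ring of the reactant carries a ketone at C4, with O9 as its oxygen. C2, next to the carbonyl, bears a methyl group, and C3, on its other side, is a methylene. C5, joined to C2, bears a para-methoxyphenyl group and is double-bonded to C6, and C6 is joined to C3. The step as drawn is `COc1ccc([C:5]2=[CH:6][CH2:3][C:4](=[O:9])[C@@H:2]2C)cc1>>COc1ccc(/[C:5]([CH:6]=[CH2:3])=[CH:2]\C)cc1.[C-:4]#[O+:9]`.

The step drawn here, read from left to right, is a cheletropic loss of carbon monoxide from a cyclic ketone to a diene.

Two bonds break, C3-C4 and C2-C4, and C4 leaves with O9. C3-C6 rises to a double bond, C5-C2 rises to a double bond, and C6-C5 drops to a single bond.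

From these structures one would expect a purely thermal fragmentation in a single concerted event. The forecaster reasoned that the electrons of the breaking bonds and of the double bond would reorganise in one cyclic transition state. The forecaster expected conjugation with the aryl group to bring the barrier down somewhat. The forecaster reasoned that the loss of two carbon-carbon sigma bonds would be offset by the strong triple bond of carbon monoxide and by the new pi bonds. It expected a net energy close to even and slightly uphill.

How high is the saddle point? Here barriers are counted from the reactant at its lowest located minimum; unless something else is named they are given in electronic energy, in the gas phase, at ωB97M-V/def2-TZVP//B3LYP-D3(BJ)/def2-SVP. The calculation gives a barrier of 55.8 kcal/mol in electronic energy above the reactant at its lowest located minimum at ωB97M-V/def2-TZVP//B3LYP-D3(BJ)/def2-SVP in the gas phase. The blind forecast of 46.0 kcal/mol for the barrier in electronic energy above the reactant at its lowest located minimum at ωB97M-V/def2-TZVP//B3LYP-D3(BJ)/def2-SVP in the gas phase came out 9.8 kcal/mol too low.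

Where does the count start? A second zero is available on the path itself, and there the calculation has a barrier of 55.8 kcal/mol in electronic energy above the minimum at the reactant end of the path at ωB97M-V/def2-TZVP//B3LYP-D3(BJ)/def2-SVP in the gas phase.

The functional can be varied as well. Keeping the structures of the saddle point and of the minima on both sides as B3LYP-D3(BJ)/def2-SVP gave them, the barrier in electronic energy above the reactant at its lowest located minimum in the gas phase is 53.8 kcal/mol at B3LYP-D3(BJ)/def2-SVP, 53.5 kcal/mol at M06-2X/6-311+G(d,p), 60.5 kcal/mol at PBE0-D3(BJ)/def2-SVP, 58.2 kcal/mol at ωB97X-D/6-311+G(d,p) and 55.8 kcal/mol at ωB97M-V/def2-TZVP. Taken one at a time, going from B3LYP-D3(BJ)/def2-SVP to M06-2X/6-311+G(d,p)//B3LYP-D3(BJ)/def2-SVP, in electronic energy in the gas phase, moves the barrier, counted from the reactant at its lowest located minimum, by 0.3 kcal/mol, which counts as about the same. Of the remaining two shifts, going from B3LYP-D3(BJ)/def2-SVP to PBE0-D3(BJ)/def2-SVP//B3LYP-D3(BJ)/def2-SVP, in electronic energy in the gas phase, raises the barrier, counted from the reactant at its lowest located minimum, by 6.7 kcal/mol, and going from B3LYP-D3(BJ)/def2-SVP to ωB97X-D/6-311+G(d,p)//B3LYP-D3(BJ)/def2-SVP, in electronic energy in the gas phase, raises the barrier, counted from the reactant at its lowest located minimum, by 4.4 kcal/mol.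

The path ends with a reaction energy of 25.5 kcal/mol in electronic energy between the minima at the two ends of the path at ωB97M-V/def2-TZVP//B3LYP-D3(BJ)/def2-SVP in the gas phase. The two minima also show a reaction energy of 29.7 kcal/mol in electronic energy between the minima at the two ends of the path at B3LYP-D3(BJ)/def2-SVP in the gas phase. The separate molecules show a reaction energy of 25.6 kcal/mol in electronic energy between the separate, relaxed molecules of the two sides at ωB97M-V/def2-TZVP//B3LYP-D3(BJ)/def2-SVP in the gas phase. The blind forecast of 3.0 kcal/mol for the reaction energy in electronic energy between the separate, relaxed molecules of the two sides at ωB97M-V/def2-TZVP//B3LYP-D3(BJ)/def2-SVP in the gas phase came out 22.6 kcal/mol too low.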